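Student: Looking at `C/[C:7](=[CH:5]/[C:9](c1ccccn1)=[O:1])[O:4][SiH3:3]>>C[C:7](/[CH:5]=[C:9](/c1ccccn1)[O:1][SiH3:3])=[O:4]`, how high is the barrier for this step, and what does its transition state look like?

Tutor: The forecaster reasoned that nothing would leave and nothing would enter here, and that the silyl group would travel within the one molecule. Before we follow that thought, let us read the drawing atom by atom, as you could at your desk. In the left-hand structure, Si3 is bonded to O4, and O4 is bonded to C7. C7 carries the methyl group and is double-bonded to C5. C5 is joined to C9, which carries the pyridyl group and is double-bonded to O1. In the right-hand structure, Si3 is bonded to O1. So O1-Si3 forms and O4-Si3 breaks. C7-O4 rises to a double bond and O1-C9 drops to a single bond. C9-C5 rises to a double bond and C5-C7 drops to a single bond.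

As drawn, from left to right, this step is a 1,5-shift of a silyl group between the two oxygens of a silyl enol ether of a 1,3-dicarbonyl compound.

Now back to the forecaster, who had only such structures to go on. The forecaster pictured silicon reaching across to O1 while still bonded to O4 at the transition state. The forecaster assumed that silicon would tolerate the extra contact well. It reasoned that the conjugated chain would hold the two oxygens in a chelate-like geometry. The cost in entropy should be small. The forecaster concluded that the barrier should lie beneath what a comparable proton or carbon shift would cost.

The two ends of the step came next. The forecaster thought that the pyridyl group would conjugate better with an enol ether than with a free ketone. The product should then be at least as stable as the reactant. The forecaster inferred that this near balance would put the transition state close to the centre. Both silicon-oxygen contacts should be stretched beyond a normal single bond and should still be clearly bonding. The forecaster expected the forming O1-Si3 contact to be a little longer than the breaking O4-Si3 contact.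

Now let us turn to the calculation, and take the geometry of the saddle point. The calculation locates this point with a single imaginary frequency of 237i cm-1. O1-Si3 makes up 49% of the stretching of the two forming and breaking bonds in the imaginary mode, and O4-Si3 makes up 51% of the stretching of the two forming and breaking bonds in the imaginary mode.

For the forming contact, the path gives O1-Si3 measuring 1.72 Å at the product end of the path, and the saddle point has O1-Si3 measuring 1.90 Å at the transition state. The forecast of 1.97 Å for O1-Si3 came out 0.07 Å too long, which counts as a hit.

On the side of O4, the optimised structures have O4-Si3 measuring 1.72 Å at the reactant end of the path and O4-Si3 measuring 1.89 Å at the transition state. The forecast of 1.92 Å for O4-Si3 came out 0.03 Å too long, which counts as a hit.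

O1-Si3 at the transition state, 1.90 Å, and O4-Si3, 1.89 Å, are about the same.

That brings us to the energy you asked about. Energies are given in free energy (low modes after Grimme, 1 atm) at ωB97M-V/def2-TZVP//B3LYP-D3(BJ)/def2-SVP in the gas phase, unless something else is named, and a barrier is counted from the minimum at the reactant end of the path. For the overall step, the calculation has a reaction energy of 0.0 kcal/mol in free energy (low modes after Grimme, 1 atm) between the minima at the two ends of the path at ωB97M-V/def2-TZVP//B3LYP-D3(BJ)/def2-SVP in the gas phase.

Now for the climb to the saddle point. Keeping the structures of the saddle point and of the minima on both sides as B3LYP-D3(BJ)/def2-SVP gave them, the barrier in free energy (low modes after Grimme, 1 atm) above the minimum at the reactant end of the path in the gas phase is 5.0 kcal/mol at B3LYP-D3(BJ)/def2-SVP, 3.7 kcal/mol at PBE0-D3(BJ)/def2-SVP, 3.6 kcal/mol at PBE0-D3(BJ)/def2-TZVP, 5.1 kcal/mol at ωB97X-D/def2-TZVP and 4.4 kcal/mol at ωB97M-V/def2-TZVP. The blind forecast of 13.0 kcal/mol for the barrier in free energy (low modes after Grimme, 1 atm) above the minimum at the reactant end of the path at ωB97M-V/def2-TZVP//B3LYP-D3(BJ)/def2-SVP in the gas phase came out 8.6 kcal/mol too high.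

Your last question concerns the bonds at the saddle point. By bond order is meant the Wiberg bond order in the IAO basis, by charge the IAO charge, at B3LYP-D3(BJ)/def2-SVP. The two silicon contacts show an O1-Si3 bond order of 0.47 at the transition state and an O4-Si3 bond order of 0.48. The two carbon-carbon bonds of the chain show a C9-C5 bond order of 1.36 and a C5-C7 bond order of 1.35. The two carbon-oxygen bonds show a C7-O4 bond order of 1.38 and an O1-C9 bond order of 1.35.

The atoms around the silicon can be read in pairs of charges. The oxygen that receives the silyl group has a charge of -0.45 e on O1 at the reactant end of the path and a charge of -0.48 e on O1 at the transition state. The oxygen that gives it up has a charge of -0.53 e on O4 at the reactant end of the path and a charge of -0.47 e on O4 at the transition state. The silicon itself has a charge of 0.87 e on Si3 at the reactant end of the path and a charge of 0.85 e on Si3 at the transition state.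

Finally, we can place the saddle point along the path. O1-Si3 has made 59% of its change in bond order, and O4-Si3 has made 41% of its change in bond order. The two forming and breaking bonds have made 50% of their change in bond order on average. The blind forecast that the transition state would be central holds: the saddle point is central.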